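`C/[N:2]=[N+:1](\C)[N-:5]C(=O)C(F)(F)F.c1cc([C:7]#[CH:8])co1`

What does it do to the cycloaddition of the dipole `C/[N:2]=[N+:1](\C)[N-:5]C(=O)C(F)(F)F` when the group on C7 of the terminal alkyne is a 3-furyl group in `[CH:8]#[C:7]c1ccoc1` and a methoxymethyl group in `C#CCOC`?

The dipole is a chain of three nitrogens, N2, N1 and N5, with the formal plus charge on N1 and the formal minus charge on N5. A methyl group sits on N2, another on N1, and a trifluoroacetyl group on N5. The alkyne has a hydrogen on C8 and the varied group on C7, so the change sits directly on an atom that gains a bond. N5-C7 forms and N2-C8 forms, and a ring of five atoms closes. For the 3-furyl member the reaction is `C/[N:2]=[N+:1](\C)[N-:5]C(=O)C(F)(F)F.c1cc([C:7]#[CH:8])co1>>C[N:2]1[N:1](C)[N:5](C(=O)C(F)(F)F)[C:7](c2ccoc2)=[CH:8]1`.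

The forecaster reasoned that conjugation of the furan ring with the triple bond would narrow the orbital gap to the dipole. It reasoned that a conjugated alkyne would also bend more cheaply. The forecaster expected the methoxymethyl group to act only inductively and to leave a wider gap and a stiffer triple bond. The forecaster expected the lower barrier for the 3-furyl member and guessed a size for the gap.

The level is ωB97M-V/def2-TZVP//B3LYP-D3(BJ)/def2-SVP in the gas phase and the energies are given in electronic energy, unless something else is named; a barrier is counted from the separated molecules. The blind forecast that the 3-furyl member would have the lower barrier does not hold: the barrier in electronic energy above the separated molecules at ωB97M-V/def2-TZVP//B3LYP-D3(BJ)/def2-SVP in the gas phase for the 3-furyl member, 15.8 kcal/mol, is higher than that for the methoxymethyl member, 10.1 kcal/mol. On the size of the gap, the blind forecast of 1.5 kcal/mol for the gap by which the 3-furyl member would lie below the other, both barriers taken in electronic energy above the separated molecules at ωB97M-V/def2-TZVP//B3LYP-D3(BJ)/def2-SVP in the gas phase, came out 7.2 kcal/mol too large. From one member to the other, the barrier in electronic energy above the separated molecules at ωB97M-V/def2-TZVP//B3LYP-D3(BJ)/def2-SVP in the gas phase of the 3-furyl member lies 5.7 kcal/mol above that of the methoxymethyl member.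

For the transition states, the bond orders are of Wiberg's kind, in the IAO basis and the charges are IAO charges, at B3LYP-D3(BJ)/def2-SVP. The transition state is early in both members. The varied group stands on C7. The bond to ask about next is N5-C7, beside its partner N2-C8. At the transition state of the 3-furyl member, N5-C7 is less advanced than N2-C8. On how evenly the bonds change, the synchronicity at the transition state of the methoxymethyl member, 0.88, is larger than that at the transition state of the 3-furyl member, 0.48. The two members are about the same in the mean share of their change in bond order that the two forming bonds have made, the charge on N2 and the charge on C7, all at the transition state.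

Two charges set the members apart. The charge on N5 at the transition state of the 3-furyl member, -0.29 e, is more negative than that at the transition state of the methoxymethyl member, -0.26 e, and the charge on C8 at the transition state of the 3-furyl member, -0.18 e, is more positive than that at the transition state of the methoxymethyl member, -0.22 e.

At the end of the step, the reaction energy in electronic energy between the separate, relaxed molecules of the two sides at ωB97M-V/def2-TZVP//B3LYP-D3(BJ)/def2-SVP in the gas phase for the methoxymethyl member, -63.3 kcal/mol, is lower than that for the 3-furyl member, -60.9 kcal/mol. For comparison, the barrier in electronic energy above the separated molecules at B3LYP-D3(BJ)/def2-SVP in the gas phase for the 3-furyl member, 6.7 kcal/mol, is higher than that for the methoxymethyl member, 3.5 kcal/mol.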